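The forecaster's view of this step was limited to the structures, the bonds that change, the level and the medium; it saw no number of the calculation. What it lacked was any energy, length or bond order along the path. The step as drawn is `CC(=O)[N-:4]/[N+:7](C)=[N:2]/C(F)F.Cl[C:9]#[CH:1]>>CC(=O)[N:4]1[N:7](C)[N:2](C(F)F)[C:9](Cl)=[CH:1]1`. The step drawn here, read from left to right, is a 1,3-dipolar cycloaddition of an azimine to an alkyne. Partner A is `CC(=O)[N-:4]/[N+:7](C)=[N:2]/C(F)F`, which bears N2, N4 and N7, and partner B is `[CH:1]#[C:9]Cl`, which bears C1 and C9.

In partner A a chain of three nitrogens runs from N4, which carries the acetyl group and the formal negative charge, through N7, which carries a methyl group and the formal positive charge, to N2, which carries the difluoromethyl group. In partner B, chlorine sits on C9 and hydrogen on C1. N2-C9 and N4-C1 form, N2-N7 drops to a single bond, and the triple bond between C9 and C1 appears as a double bond in the five-membered ring of the product. The drawings show which bonds differ between the two ends of the step. They leave open how high the barrier stands and how far each bond has come at the transition state.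

From these structures the forecaster reasoned that N4 would be the nucleophilic end of the dipole. It thought the acetyl group would temper that character without abolishing it. It reasoned that the difluoromethyl group would make N2 the electrophilic terminus. The chlorine on C9 was thought to polarize the triple bond and leave C1 as the electron-poor site, a premise that is probably mistaken, since chlorine's π donation tends to make C1 the more electron-rich carbon. The forecaster assumed that chlorine would also shield C9 somewhat. It concluded that N4 should reach for C1 ahead of N2 reaching for C9. It expected N4-C1 to be the more developed of the two forming bonds at the transition state, with N2-C9 lagging at a greater distance.

For the barrier, the forecaster reasoned that a reactive dipole and a small orbital gap would help. It expected the acetyl group's stabilization of partner A to work the other way, and it expected the bending of the alkyne to cost energy as well. On the look of the transition state, the forecaster reasoned that long forming bonds and a mildly bent alkyne would exclude a late structure. It concluded that one advanced bond and one distant bond would make the transition state central overall.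

Now the calculation. Unless something else is named, an energy here is an electronic energy at ωB97M-V/def2-TZVP on geometries from B3LYP-D3(BJ)/def2-SVP in the gas phase, and a barrier is counted from the complex of the two partners. The computed path has a barrier of 20.2 kcal/mol in electronic energy above the complex of the two partners at ωB97M-V/def2-TZVP//B3LYP-D3(BJ)/def2-SVP in the gas phase. The blind forecast of 17.0 kcal/mol for the barrier in electronic energy above the complex of the two partners at ωB97M-V/def2-TZVP//B3LYP-D3(BJ)/def2-SVP in the gas phase came out 3.2 kcal/mol too low. The same path ends with a -64.2 kcal/mol reaction energy in electronic energy between the minima at the two ends of the path at ωB97M-V/def2-TZVP//B3LYP-D3(BJ)/def2-SVP in the gas phase.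

Turning to the geometry of the saddle point, the optimised structure has N2-C9 measuring 2.22 Å at the transition state. The forecast of 2.45 Å for N2-C9 came out 0.23 Å too long. The same structure has N4-C1 measuring 2.19 Å. On that bond, the forecast of 2.15 Å for N4-C1 came out 0.04 Å too short, which counts as a hit. For comparison, the closed ring has N2-C9 measuring 1.44 Å at the product end of the path and N4-C1 measuring 1.42 Å.

Distances alone leave the electronic side of the matter open. By bond order is meant the Wiberg bond order in the IAO basis, by charge the IAO charge, at B3LYP-D3(BJ)/def2-SVP. The two new links stand at a bond order of 0.28 for N2-C9 at the transition state and a bond order of 0.29 for N4-C1. The bonds of the old framework show a bond order of 1.29 for N2-N7, a bond order of 2.48 for C9-C1 and a bond order of 1.33 for N4-N7. The path runs in one stage, and along the path N4-C1 and N2-C9 change together. The saddle point has a synchronicity of 1.00 at the transition state. The two forming bonds have made 28% of their change in bond order on average at the transition state. The blind forecast that the transition state would be central does not hold: the transition state is early.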